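At the reactant end of the path, before any bond has started to change, there are two molecules, each with its bonds as drawn. The step reads `C1CC1[N+:8](=[CH2:5])[O-:6].CO[C:9]#[CH:3]>>CO[C:9]1=[CH:3][CH2:5][N:8](C2CC2)[O:6]1`.

The step drawn here, read from left to right, is a 1,3-dipolar cycloaddition of a nitrone to an alkyne.

What is the molecule on the left? It is the nitrone `[CH2:5]=[N+:8]([O-:6])C1CC1`. Three of its atoms take part: the methylene end C5, the nitrogen N8 and the oxygen O6. C5 is joined to N8 by a double bond, and N8 is joined to O6 by a single bond. N8 carries a formal positive charge and O6 a formal negative charge.

What is its partner? It is the alkyne `[CH:3]#[C:9]OC`, with a triple bond between C3 and C9. C3 is the terminal carbon and carries one hydrogen. C9 is the inner carbon and carries the oxygen of a methoxy group.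

Which bonds are made, and between which atoms? Two bonds form: the new bond C5-C3 joins the methylene end of the nitrone to the terminal alkyne carbon, and the new bond O6-C9 joins the nitrone oxygen to the methoxy-bearing carbon. As drawn, no bond breaks outright. C5-N8 drops to a single bond, and C3-C9 drops to a double bond. Both formal charges are gone from the drawn product.

What does the product look like? It is `CO[C:9]1=[CH:3][CH2:5][N:8](C2CC2)[O:6]1`, with a five-membered ring that runs O6, C9, C3, C5, N8 and back to O6. The one double bond of this ring lies between C9 and C3.

What does each reacting atom bear? C9 bears the methoxy group, and in the product it holds two oxygens, O6 and the methoxy oxygen. C3 keeps its single hydrogen. C5 keeps its two hydrogens and becomes a methylene group between C3 and N8. N8 bears a cyclopropyl group, a three-membered carbon ring attached through one of its carbons. O6 bears no substituent of its own.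

What shape do these atoms take on the way? At the saddle point the reacting atoms C5, C3, C9, O6 and N8 form a ring of five atoms.

Energies are electronic, at B3LYP-D3(BJ)/def2-SVP in the gas phase, counted from the complex of the two partners; how far a bond has come means the share made of its change in Wiberg bond order between the path's two ends. The barrier comes to 14.5 kcal/mol, the reaction energy to -47.4 kcal/mol. The saddle point has C5-C3 at 2.16 Å (bond order 0.35) and O6-C9 at 2.28 Å (bond order 0.24).

At the saddle point the two forming bonds have come 29% of their way on the mean; its class, 223 steps computed alike, has a median of 31%, with eight of ten from 28% to 33%: this step lies at the lower edge of that span, within a point of its end. Cut in two at their median reaction energy, -43.3 kcal/mol, these steps part so: the more downhill half has its saddle points at a median of 29%, the other half at 32%: in this class the bonds have come less far at the saddle points of the more downhill steps; this step is of the more downhill half. Beside two other classes computed alike, from the most downhill on, each with its median reaction energy and the median of how far the bonds have come at its saddle points: this step's own class, 223 steps: -43.3 kcal/mol, 31%; 165 steps of the kind a hetero-Diels-Alder reaction of a heterodiene with an alkene: -29.0 kcal/mol, 35%; 152 steps of the kind a [1,5]-sigmatropic shift of a silyl group around a cyclopentadiene ring: +1.4 kcal/mol, 51%. Within 3 points of the median of this step's class: there lie eight of ten or more of its steps, and so much a next step of the class has to allow for; less far the more downhill that next step is.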